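The question is how high the barrier of the step `C[C:7](=[O:2])[O:3][C@@H:6](c1ccc(C#N)cc1)[CH3:4]>>C[C:7]([OH:2])=[O:3].N#Cc1ccc([CH:6]=[CH2:4])cc1` stands and what its transition state looks like.

At first sight the forecaster pictured one cyclic move in which O2 would take H4 from C4 and C6-O3 would break at the same moment. The forecaster reasoned that a strong carbon-hydrogen bond and a carbon-oxygen bond would both have to weaken at once with only some charge separation to help. It argued that C6 as a benzylic carbon should pass developing positive character into the ring and lower the barrier that way. The forecaster thought the para cyano group should take back part of that help. The methyl hydrogen was expected to give no special help. From these effects the forecaster inferred what the barrier would be. For the transition state the forecaster expected C6-O3 to be stretched past a normal single bond, since the benzylic carbon would stabilise the incipient cation. It expected H4-O2 to be still long with H4 between carbon and oxygen. The forecaster concluded that the transition state would be central, since both key bonds would be substantially changed and neither product bond would be formed.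

As drawn, from left to right, this step is an ester pyrolysis (syn elimination of an acid from a carboxylic or carbonic ester).

The drawn structures come next. C6 carries O3, the methyl carbon C4 and a phenyl ring with a cyano group para to it. C7 is the carbonyl carbon, double-bonded to O2 and single-bonded to O3, and it carries a methyl group of its own. H4 is one of the hydrogens on C4. In the drawn change H4-O2 forms, H4-C4 breaks and C6-O3 breaks. C4-C6 rises to a double bond, O3-C7 rises to a double bond and C7-O2 drops to a single bond. Six atoms make up the ring of reacting atoms: H4, O2, C7, O3, C6 and C4.

Now the energies. Unless something else is named, an energy here is an electronic energy at ωB97M-V/def2-TZVP on geometries from B3LYP-D3(BJ)/def2-SVP in the gas phase, and a barrier is counted from the reactant at its lowest located minimum. For the step as drawn, the calculation gives an 18.0 kcal/mol reaction energy in electronic energy between the separate, relaxed molecules of the two sides at ωB97M-V/def2-TZVP//B3LYP-D3(BJ)/def2-SVP in the gas phase. The climb to the transition state comes out as a barrier of 50.7 kcal/mol in electronic energy above the reactant at its lowest located minimum at ωB97M-V/def2-TZVP//B3LYP-D3(BJ)/def2-SVP in the gas phase. The blind forecast of 42.0 kcal/mol for the barrier in electronic energy above the reactant at its lowest located minimum at ωB97M-V/def2-TZVP//B3LYP-D3(BJ)/def2-SVP in the gas phase was 8.7 kcal/mol too low. Along the path the bonds change in one stage.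

The geometry is the next part of the answer. The breaking bond on C6 runs from a C6-O3 distance of 1.45 Å at the reactant end of the path to a C6-O3 distance of 2.11 Å at the transition state. The forecast of 2.05 Å for C6-O3 was 0.06 Å too short, which counts as a hit. The old bond of the migrating hydrogen runs from an H4-C4 distance of 1.10 Å at the reactant end of the path to an H4-C4 distance of 1.28 Å at the transition state. The new bond on the receiving oxygen ends the path at an H4-O2 distance of 0.98 Å at the product end of the path, and the optimised saddle point has an H4-O2 distance of 1.37 Å at the transition state. The forecast of 1.30 Å for H4-O2 was 0.07 Å too short, which counts as a hit. The alignment of the migrating hydrogen with the leaving oxygen appears as an angle H4-C4-C6-O3 of -9° at the transition state.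

The charges are IAO charges and the bond orders are of Wiberg's kind, in the IAO basis, at B3LYP-D3(BJ)/def2-SVP. The migrating hydrogen carries 0.15 e on H4 at the reactant end of the path and then 0.27 e on H4 at the transition state. The oxygen leaving C6 carries -0.36 e on O3 at the reactant end of the path and then -0.49 e on O3 at the transition state. Around the ring, the bonds to the migrating hydrogen and the leaving oxygen stand at an H4-O2 bond order of 0.32, an H4-C4 bond order of 0.52 and a C6-O3 bond order of 0.30. The remaining ring bonds stand at a C4-C6 bond order of 1.31, an O3-C7 bond order of 1.45 and a C7-O2 bond order of 1.43. The bond order of C6-O3 at the transition state, 0.30, is smaller than that of H4-C4, 0.52. H4-O2 has made 40% of its change in bond order at the transition state, while H4-C4 has made 46% of its change in bond order. C6-O3 has made 67% of its change in bond order. At the transition state, H4-O2 is less advanced than C6-O3, and at the transition state, C6-O3 is further along than H4-C4. On average the three forming and breaking bonds stand at 51% of their change in bond order at the transition state.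

Turning to the place of the saddle point on the path: the blind forecast that the transition state would be central holds: this is a central transition state.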